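I begin at the reactant end of the path, where no bond has started to change. Here is the step as drawn: `[NH2-:6].C[S+:3](C)[CH2:2]c1ccc(F)cc1>>Fc1ccc([CH2:2][NH2:6])cc1.C[S:3]C`. I read the left side. There are two partners. One is `[NH2-:6]`, the anion, with N6 carrying two hydrogens and a negative formal charge. The other is `C[S+:3](C)[CH2:2]c1ccc(F)cc1`, the cation, with S3 carrying a positive formal charge. S3 holds three carbons: two methyl groups and the methylene carbon C2. C2 holds S3, two hydrogens and a benzene ring. That ring has six members and a fluorine atom para to the methylene group.

Now the right side. N6 sits on C2 and is neutral. S3 has two methyl groups left and is neutral too. So the left side has one positive and one negative charge, and the right side has none. I compare the two sides atom by atom. N6-C2 forms. C2-S3 breaks. Those are the two changes, and both sit on C2. The two methyl groups stay on S3, and the ring stays on C2.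

As drawn, from left to right, this step is a bimolecular nucleophilic substitution at an onium salt by an anion.

Energies come next, so I commit to a convention: read every energy as electronic energy at B3LYP-D3(BJ)/ma-def2-SVP (with p functions on hydrogen) in a conductor-like polarizable continuum model of acetonitrile unless the sentence names something else, and every barrier as measured from the complex of the two partners; the geometries were optimised in that medium too. One term too: by bond order is meant the Wiberg bond order in the IAO basis.

Where on the path does the transition state lie? The transition state lies at 30% of the stretch of the path in which the bonds change. How high is it? The calculation gives a 5.9 kcal/mol barrier at B3LYP-D3(BJ)/ma-def2-SVP (with p functions on hydrogen) in a conductor-like polarizable continuum model of acetonitrile, in electronic energy, above the complex of the two partners. Beside it stands a 9.6 kcal/mol barrier at ωB97M-V/def2-TZVP//B3LYP-D3(BJ)/ma-def2-SVP (with p functions on hydrogen) in a conductor-like polarizable continuum model of acetonitrile, in electronic energy, above the complex of the two partners. How far have the changing bonds come at that point? At the transition state the two forming and breaking bonds stand, on average, at 29% of their change in bond order; under 40% counts as early and over 60% as late, so it is early; the per cent of the stretch measures something else, the place on the way.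

Good, I move on. Now I look at C2, the atom shared by N6-C2 and C2-S3. Once 49% of the stretch of the path in which the bonds change lies behind, the electronic energy at B3LYP-D3(BJ)/ma-def2-SVP (with p functions on hydrogen) in a conductor-like polarizable continuum model of acetonitrile has come to 2.1 kcal/mol above the complex of the two partners; N6-C2 measures 2.34 Å (bond order 0.47), C2-S3 measures 2.33 Å (0.35).

I stay with the same two bonds, N6-C2 and C2-S3, and go on toward the product side. Once 100% of that stretch lies behind, the energy has come to -44.0 kcal/mol; N6-C2 measures 1.65 Å (bond order 0.94), C2-S3 measures 2.83 Å (0.03).

The path goes on beyond the point at 100% of that stretch: the energy there is still 17.9 kcal/mol above the minimum at the product end of the path. The step has a reaction energy of -61.9 kcal/mol at B3LYP-D3(BJ)/ma-def2-SVP (with p functions on hydrogen) in a conductor-like polarizable continuum model of acetonitrile, in electronic energy, between the minima at the two ends of the path.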